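`C[C:8]1=[CH:2][S:7][C@H:6]1c1ccccn1`

Both reactions start from the same four-membered ring: S7, C2, C8 and C6, with a double bond between C2 and C8 and a methyl group on C8. I write the 2-pyridyl reaction down: `C[C:8]1=[CH:2][S:7][C@H:6]1c1ccccn1>>C/[C:8]([CH:2]=[S:7])=[CH:6]\c1ccccn1`. I set the isopropoxy reaction beside it: `CC(C)O[C@@H:6]1[C:8](C)=[CH:2][S:7]1>>CC(C)O/[CH:6]=[C:8](\C)[CH:2]=[S:7]`.

I read the same bond changes in both. S7-C6 breaks. S7-C2 rises to a double bond. C8-C6 rises to a double bond. C2-C8 drops to a single bond. The ring opens to a chain that ends in a carbon-sulfur double bond.

Now the difference. C6 carries the varied group: a 2-pyridyl group in one member, joined through carbon, and an isopropoxy group in the other, joined through oxygen. The change sits directly on a reacting atom, at one end of the bond that breaks. What does it do to the barrier? How far has S7-C6 come at each transition state? What charge sits at its two ends? Where does each step end?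

I start with the barrier. Energies are given in electronic energy at ωB97M-V/def2-TZVP//B3LYP-D3(BJ)/def2-SVP in the gas phase and a barrier is counted from the reactant at its lowest located minimum, unless something else is named. In the calculation, from the isopropoxy member to the 2-pyridyl member the barrier in electronic energy above the reactant at its lowest located minimum at ωB97M-V/def2-TZVP//B3LYP-D3(BJ)/def2-SVP in the gas phase goes up by 13.3 kcal/mol, from 14.4 kcal/mol to 27.7 kcal/mol. I look at the same pair with the method behind the geometries. There, the barrier in electronic energy above the reactant at its lowest located minimum at B3LYP-D3(BJ)/def2-SVP in the gas phase for the isopropoxy member, 8.8 kcal/mol, is lower than that for the 2-pyridyl member, 19.7 kcal/mol.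

Now the transition states. The charges are IAO charges and the bond orders are of Wiberg's kind, in the IAO basis, at B3LYP-D3(BJ)/def2-SVP. The bond at the changed carbon is S7-C6. How far has it come? The share of its change in bond order that S7-C6 has made at the transition state of the isopropoxy member, 52%, and that at the transition state of the 2-pyridyl member, 50%, are about the same. Where on the path does each saddle point stand? The transition state is central in both members. And where does each step end? The calculation has it that the reaction energy in electronic energy between the reactant and the product, each at its lowest located minimum at ωB97M-V/def2-TZVP//B3LYP-D3(BJ)/def2-SVP in the gas phase for the 2-pyridyl member, -3.0 kcal/mol, is higher than that for the isopropoxy member, -9.6 kcal/mol.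

Back at the saddle points, I take the two ends of S7-C6 in turn. C6 carries the group. The charge on C6 at the transition state of the 2-pyridyl member, -0.06 e, is more negative than that at the transition state of the isopropoxy member, 0.16 e. Then S7, at the other end. The charge on S7 at the transition state of the isopropoxy member, -0.19 e, is more negative than that at the transition state of the 2-pyridyl member, -0.08 e. Does the charge on S7 at the transition state go along with the barrier here? In this pair the lower barrier in electronic energy above the reactant at its lowest located minimum at ωB97M-V/def2-TZVP//B3LYP-D3(BJ)/def2-SVP in the gas phase goes with the more negative charge on S7 at the transition state.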